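`CCC(C)(C)[C:5]#[CH:3].Cl[B:4](Cl)[Cl:6]`

C5-B4 and C3-Cl6 are the bonds to be made, and B4-Cl6 is the bond to be broken, in `CCC(C)(C)[C:5]#[CH:3].Cl[B:4](Cl)[Cl:6]>>CCC(C)(C)/[C:5](=[CH:3]/[Cl:6])[B:4](Cl)Cl`. As drawn, from left to right, this step is a haloboration of an alkyne, boron and the halogen adding to one side over four centres.

Which molecules meet? One is `C#CC(C)(C)CC`, a terminal alkyne. The other is `ClB(Cl)Cl`, boron trichloride, a neutral molecule with three chlorine atoms on boron.

Which atoms react? Four atoms take part in these bond changes: C3 and C5 of the alkyne, B4 and Cl6 of the boron compound.

What sits at these atoms? C3 is the end carbon of the alkyne and carries one hydrogen. C5, its partner in the triple bond, carries a quaternary carbon, and that carbon bears two methyl groups and an ethyl group. B4 has three neighbours, all of them chlorine, and Cl6 is the one of the three that changes its partner.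

What becomes of the triple bond? C5-C3 drops to a double bond.

What is new in the product? In `CCC(C)(C)/[C:5](=[CH:3]/[Cl:6])[B:4](Cl)Cl`, an alkene, C5 now bears B4 beside its quaternary carbon, C3 bears Cl6 beside its hydrogen, and B4 bears C5 and two chlorine atoms.

The two barriers told here count from the separated molecules; in this class two molecules meet at the saddle point; all at B3LYP-D3(BJ)/def2-SVP, geometries and harmonic frequencies too, as ideal gases at 298.15 K and 1 atm each. To reach a free energy of activation the electronic barrier is corrected for zero-point energy, for thermal enthalpy and, through minus the temperature times its change, for entropy. The electronic barrier of this step, 13.0 kcal/mol, becomes 26.1 kcal/mol in free energy: the correction amounts to +13.1 kcal/mol. By itself the entropy term is +12.9 kcal/mol: two molecules that moved freely are one unit at the saddle point, and that motion is now vibration. Counted over 59 of the class's steps, the correction has a median of +12.3 kcal/mol; the middle four fifths reach from +10.4 kcal/mol to +13.9 kcal/mol; the step told here lies inside that range. With only the electronic barrier of a further step in hand: add 12.3 kcal/mol, keep 1.9 kcal/mol as margin; at least four of five counted steps lay inside. Tried on this step: 13.0 kcal/mol and 12.3 kcal/mol add up to 25.3 kcal/mol; the calculation gives 26.1 kcal/mol: 0.8 kcal/mol off, inside the margin.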